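Bonds to make and break in `CC(=O)OCC[c:3]1[n:7][n:4][n:9](C)[n:8]1>>CC(=O)OCC[C:3]#[N+:8][N-:9]C.[N:7]#[N:4]`: C3-N7 and N9-N4 break. The step drawn here, read from left to right, is a loss of dinitrogen from a 2-substituted tetrazole to a nitrile imine. The left side is one molecule, `CC(=O)OCC[c:3]1[n:7][n:4][n:9](C)[n:8]1`, with a five-membered ring of one carbon and four nitrogens. Going round the ring from the carbon, the atoms run C3, N7, N4, N9, N8 and back to C3. C3 carries a two-carbon chain whose far end is bonded to the oxygen of an acetate ester. N9 carries a methyl group. N7, N4 and N8 carry no substituent. The right side is two molecules. `[N:7]#[N:4]` is dinitrogen, built from N7 and N4, the adjacent ring pair cut out by the two breaks. `C[N-:9][N+:8]#[C:3]CCOC(C)=O` is the nitrile imine, in which C3, N8 and N9 form an open chain, with C3 bonded to N8 and N8 bonded to N9. Neither product holds a bond between two atoms that were apart in the ring. C3-N8 rises to a triple bond, and N4-N7 rises to a triple bond as well. The reactant is drawn with no formal charges; in the nitrile imine N8 bears a positive one and N9 a negative one. Electronic energies in the gas phase are used throughout; each reaction energy is taken between the separate, relaxed molecules of the two sides; only the level of the energy changes: the geometries are those of B3LYP-D3(BJ)/def2-SVP. This step's reaction energy is 24.2 kcal/mol at M06-2X/def2-TZVP and 27.6 kcal/mol at ωB97M-V/def2-TZVP; that is a shift of +3.4 kcal/mol. For this class (274 counted steps), shifts run from +3.0 kcal/mol to +5.4 kcal/mol in eight cases of ten, with a median of +3.6 kcal/mol; this step is among those counted and lies inside that span. Given a further step of the class, the reaction energy at ωB97M-V/def2-TZVP is estimated as the one at M06-2X/def2-TZVP plus 3.6 kcal/mol; the margin is 1.8 kcal/mol, as far as that span reaches from the median; the margin tells how well the one level can stand in for the other in this class, not how accurate either is. Applied to this step, the rule turns 24.2 kcal/mol into 27.8 kcal/mol (plus 3.6 kcal/mol), where ωB97M-V/def2-TZVP gives 27.6 kcal/mol, a gap of 0.2 kcal/mol, inside the margin.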